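Question: what happens, bond by bond, when `C[CH:6]=[C:8]=O` and `O=[C:1]=[CH:2]Cl` join to `C[C@H]1C(=O)[C@H](Cl)C1=O`, and how high is the barrier on the way?

A methyl group sits on C6, the terminal carbon of the first ketene, and C6 carries one hydrogen as well. Next to it stands C8, the central carbon of that ketene, which has a double bond to oxygen. A chlorine sits on C2, the terminal carbon of the second ketene, and C2 also carries one hydrogen. Next to it stands C1, the central carbon of the second ketene, again with a double bond to oxygen. Two bonds form, C6-C1 and C8-C2, and each joins the terminal carbon of one partner to the central carbon of the other. C6-C8 and C2-C1 each drop to a single bond. C8 and C1 keep their oxygens. The drawn product has a four-membered ring with two carbonyl groups. In that ring C6 stands across from C2, and C8 stands across from C1.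

The step drawn here, read from left to right, is a [2+2] cycloaddition of two ketenes to a cyclobutane-1,3-dione.

From these structures the forecaster reasoned that the electron-rich terminal carbon of one ketene should attack the electron-poor central carbon of the other. In the forecaster's view the two bonds should form one after the other and not in concert. The forecaster expected the methyl group to make C6 the better nucleophile of the two terminal carbons. It reasoned that the chlorine would make C1 the more electrophilic central carbon and C2 the poorer nucleophile. The forecaster concluded that C6-C1 should change before C8-C2. It pictured negative charge on the oxygen-bearing part of the chlorine-bearing ketene, and it reasoned that positive character at C8 would then be trapped by C2. The forecaster expected C8-C2 to form mostly beyond the transition state, and it concluded that the path would run in two stages through a single saddle point. The forecaster judged that the transition state would be central. It reasoned that the matched pairing of the two substituents should lower the barrier, but it thought that bending both ketenes would still cost energy.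

The path itself comes next. Unless something else is named, an energy here is an electronic energy at B3LYP-D3(BJ)/def2-SVP in the gas phase, and a barrier is counted from the complex of the two partners. For the bonds, by bond order is meant the Wiberg bond order in the IAO basis. The two carbon pairs to watch are C6 with C1 and C8 with C2. 2% into the stretch of the path in which the bonds change, the electronic energy at B3LYP-D3(BJ)/def2-SVP in the gas phase stands at 5.6 kcal/mol above the complex of the two partners; C6-C1 is 2.45 Å long (bond order 0.11), C8-C2 is 3.00 Å long (0.01).

Where does the transition state lie on this path? The transition state lies at 30% of the stretch of the path in which the bonds change. The climb to that saddle point comes out as a 12.9 kcal/mol barrier in electronic energy above the complex of the two partners at B3LYP-D3(BJ)/def2-SVP in the gas phase. Beside it stands a 14.7 kcal/mol barrier in electronic energy above the complex of the two partners at ωB97M-V/def2-TZVP//B3LYP-D3(BJ)/def2-SVP in the gas phase. On the height of this barrier, the blind forecast of 22.0 kcal/mol for the barrier in electronic energy above the complex of the two partners at B3LYP-D3(BJ)/def2-SVP in the gas phase came out 9.1 kcal/mol too high.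

How far have the bond changes come at the saddle point? The blind forecast that the transition state would be central holds: judged by how far the bond changes have come, the transition state is central.

Do the two new bonds change together or one after the other? C6-C1 reaches half of its change at 23% of the stretch of the path in which the bonds change, and C8-C2 reaches half of its change at 57% of that stretch. At the transition state, C8-C2 is less advanced than C6-C1. The blind forecast that C6-C1 would change before C8-C2 along the path holds: along the path C6-C1 changes before C8-C2. As for the shape of the whole path, the forecast that the path would run in two stages does not hold: the path has a single stage.

The remaining place to look is the same two carbon pairs at the close of the stretch. 99% into the stretch of the path in which the bonds change, the electronic energy at B3LYP-D3(BJ)/def2-SVP in the gas phase stands at 13.6 kcal/mol below the complex of the two partners; C6-C1 is 1.54 Å long (bond order 0.91), C8-C2 is 1.64 Å long (0.84). At 99% of that stretch the path is not yet at its end: the energy there lies 13.1 kcal/mol above the minimum at the product end of the path. The calculation gives a reaction energy of -26.7 kcal/mol in electronic energy between the minima at the two ends of the path at B3LYP-D3(BJ)/def2-SVP in the gas phase.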